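`COC(=O)[C@@]1(CO)C[C@:8]2(C)[N:1]=[CH:2][C@H:3]1[N:5]=[N:9]2`

C8 carries a methyl group, and a ring methylene joins it to the carbon that holds the methyl ester and the hydroxymethyl group. C3 is a methine bonded to that same ester-bearing carbon, and it also holds N5. As drawn, the step is `COC(=O)[C@@]1(CO)C[C@:8]2(C)[N:1]=[CH:2][C@H:3]1[N:5]=[N:9]2>>COC(=O)[C@@]1(CO)C[C:8](C)=[N:1][CH:2]=[CH:3]1.[N:5]#[N:9]`. C8-N9 and N5-C3 break, N5 and N9 leave as dinitrogen, C8-N1 and C3-C2 each rise to a double bond, and C2-N1 drops to a single bond.

The step drawn here, read from left to right, is a retro-Diels-Alder loss of dinitrogen from the bicyclic adduct of an azine and an alkene.

The forecaster reasoned that forming dinitrogen should make the step strongly downhill, so the transition state should sit early. It expected one stage over a single saddle point with no intermediate. The forecaster expected C8-N9 to lengthen first since the methyl group and the alkyl substituent on C8 should stabilise developing cationic or radical-like character. N5-C3 at the methine C3 should lag. The forecaster judged that the strength of the emerging triple bond would keep the barrier below those of all-carbon cycloreversions, while the need to break two carbon-nitrogen bonds should keep it above a trivial value.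

The level is B3LYP-D3(BJ)/def2-SVP in the gas phase and the energies are given in electronic energy, unless something else is named; a barrier is counted from the minimum at the reactant end of the path. The bond orders are of Wiberg's kind, in the IAO basis.

How high is the climb? The calculation gives a barrier in electronic energy above the minimum at the reactant end of the path at B3LYP-D3(BJ)/def2-SVP in the gas phase that comes to 6.3 kcal/mol. Right beside it stands a barrier in electronic energy above the minimum at the reactant end of the path at ωB97M-V/def2-TZVP//B3LYP-D3(BJ)/def2-SVP in the gas phase that comes to 9.7 kcal/mol. On the height of the barrier, the blind forecast of 22.0 kcal/mol for the barrier in electronic energy above the minimum at the reactant end of the path at B3LYP-D3(BJ)/def2-SVP in the gas phase came out 15.7 kcal/mol too high.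

Where does the transition state lie? The transition state lies at 25% of the stretch of the path in which the bonds change. The blind forecast that the transition state would be early holds: judged by how far the bond changes have come, the transition state is early. The forecast that the path would run in one stage holds: the path has a single stage.

How do C8-N9 and N5-C3 compare along the way? N5-C3 and C8-N9 are about equally far along at the transition state. C8-N9 reaches half of its change at 34% of the stretch of the path in which the bonds change, and N5-C3 reaches half of its change at 32% of that stretch. On the sequence of the two bonds, the blind forecast that C8-N9 would change before N5-C3 along the path stays open: the calculation does not settle it.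

Now to the atoms N5 and N9 and their bonds to C3 and C8: at 49% of the stretch of the path in which the bonds change the electronic energy at B3LYP-D3(BJ)/def2-SVP in the gas phase is 2.1 kcal/mol below the minimum at the reactant end of the path, with C8-N9 at 2.04 Å (bond order 0.26), N5-C3 at 2.09 Å (0.26). Then, for C8-N9 and N5-C3, at 97% of that stretch the energy is -22.6 kcal/mol, with C8-N9 at 2.48 Å (bond order 0.05), N5-C3 at 2.53 Å (0.05).

At 97% of that stretch the path is not yet at its end: the energy there lies 15.9 kcal/mol above the minimum at the product end of the path. The path as a whole has a -38.5 kcal/mol reaction energy in electronic energy between the minima at the two ends of the path at B3LYP-D3(BJ)/def2-SVP in the gas phase.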